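Look at the open chain with me. The forecaster thought at once of a ring closure that should cost energy. It reasoned that two double bonds standing next to each other would be given up for one double bond inside a small ring. The forecaster concluded that the climb would have to carry that whole cost plus a further price for twisting the two ends toward each other, and it expected a very high barrier. The forecaster argued that the amino group would steady the open chain somewhat over the ring, and it thought that some separation of charge at the twisted saddle point might give part of that back. The forecaster inferred that a closure so costly should have a late transition state, and it expected the new bond to be fairly short there already.

Now read the drawing yourself. The reactant is `N[C:1](=[CH2:7])[CH:9]=[CH2:5]` and the product is `N[C:1]1=[CH:9][CH2:5][CH2:7]1`. C1 carries the amino group and is joined to the methylene end C7 and to C9. C9 is joined to the other methylene end, C5. What has to happen? C7-C5 forms. C1-C7 drops to a single bond. C9-C5 drops to a single bond. C1-C9 rises to a double bond. The product ring, as drawn, has four members.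

How close have the two ends come at the top of the path? The optimised saddle point has C7-C5 measuring 2.15 Å at the transition state, and the ring bond ends as C7-C5 measuring 1.57 Å at the product end of the path. On that distance at the saddle point, the blind forecast of 2.15 Å for C7-C5 at the transition state was exactly right, which counts as a hit.

How high is the climb? You need a convention here: energies are given in electronic energy at ωB97M-V/def2-TZVP//B3LYP-D3(BJ)/def2-SVP in the gas phase, unless something else is named, and a barrier is counted from the minimum at the reactant end of the path. The calculation finds a barrier of 42.7 kcal/mol in electronic energy above the minimum at the reactant end of the path at ωB97M-V/def2-TZVP//B3LYP-D3(BJ)/def2-SVP in the gas phase. The blind forecast of 57.0 kcal/mol for the barrier in electronic energy above the minimum at the reactant end of the path at ωB97M-V/def2-TZVP//B3LYP-D3(BJ)/def2-SVP in the gas phase was 14.3 kcal/mol too high. Across the whole step there is a reaction energy in electronic energy between the minima at the two ends of the path at ωB97M-V/def2-TZVP//B3LYP-D3(BJ)/def2-SVP in the gas phase that comes to 5.0 kcal/mol.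

Where on the way from chain to ring does the saddle point stand? A word on the quantities you are about to meet: the bond orders are of Wiberg's kind, in the IAO basis and the charges are IAO charges, at B3LYP-D3(BJ)/def2-SVP. In the computed structure you find C7-C5 with a bond order of 0.62 at the transition state, and C7-C5 stands at 59% of its change in bond order. Around the rest of the ring stand C1-C7 with a bond order of 1.29, C1-C9 with a bond order of 1.47 and C9-C5 with a bond order of 1.38. As for the course of the path, the path runs in one stage. Regarding the place of the saddle point, the blind forecast that the transition state would be late does not hold: the saddle point is central.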